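`C[C:5](C)(N[C:9](=O)[NH2:7])[CH:1]=O`

Four bonds are at stake in this step. C5-C9 forms and N7-C1 forms; C5-C1 breaks and C9-N7 breaks. The labelled reaction is `C[C:5](C)(N[C:9](=O)[NH2:7])[CH:1]=O>>C[C:5]1(C)N[C:9]1=O.O=[CH:1][NH2:7]`.

What does that mean for the molecule as drawn? In `C[C:5](C)(N[C:9](=O)[NH2:7])[CH:1]=O` the carbon C5 carries two methyl groups, the aldehyde carbon C1 and a nitrogen atom that leads on to the carbonyl carbon C9. The amino nitrogen N7 sits at the end of the chain, bonded to C9. The aldehyde carbon and the amino nitrogen trade partners, and two molecules leave.

Which molecules are they? One is `C[C:5]1(C)N[C:9]1=O`, a ring of three atoms made up of C5, the linking nitrogen and C9, with both methyl groups still on C5. The other is `O=[CH:1][NH2:7]`, in which C1 keeps its oxygen and holds N7.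

How are the reacting atoms arranged at the saddle point? C5, C9, N7 and C1 form a ring of four atoms there.

Where do the geometries come from? The saddle point and the minima on both sides of it were optimised at B3LYP-D3(BJ)/def2-SVP in the gas phase. The other levels are single points on those structures. A word on conventions is needed at this stage: unless something else is named, an energy here is an electronic energy at B3LYP-D3(BJ)/def2-SVP in the gas phase, and a barrier is counted from the minimum at the reactant end of the path.

Two things are open. What does going to another level do to the barrier of this one step? And how high is the barrier at each level?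

The dispersion term comes up for inspection at the start, with the basis set unchanged. In the calculation, at B3LYP-D3(BJ)/def2-SVP, in electronic energy, the D3(BJ) dispersion term moves the barrier, counted from the minimum at the reactant end of the path, by 0.3 kcal/mol, which counts as about the same.

What does the M06-2X level do? Set against B3LYP-D3(BJ)/def2-SVP, M06-2X/def2-TZVP//B3LYP-D3(BJ)/def2-SVP moves the barrier, counted from the minimum at the reactant end of the path, by 0.9 kcal/mol, which counts as about the same, both in electronic energy in the gas phase.

And the ωB97M-V level? Set against B3LYP-D3(BJ)/def2-SVP, ωB97M-V/def2-TZVP//B3LYP-D3(BJ)/def2-SVP moves the barrier, counted from the minimum at the reactant end of the path, by 0.3 kcal/mol, which counts as about the same, both in electronic energy in the gas phase.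

Now the barriers themselves, taken level by level. For the exchange of partners around C5, C9, N7 and C1, with the saddle point and the minima on both sides kept as optimised at B3LYP-D3(BJ)/def2-SVP, the barrier in electronic energy above the minimum at the reactant end of the path in the gas phase comes to 81.9 kcal/mol at B3LYP-D3(BJ)/def2-SVP, 82.2 kcal/mol at B3LYP/def2-SVP, 81.0 kcal/mol at M06-2X/def2-TZVP and 82.2 kcal/mol at ωB97M-V/def2-TZVP.

What remains is the energy between the two ends of the path, from the open chain to the pair of products. At the geometry's own level the computed result is a reaction energy of 33.2 kcal/mol in electronic energy between the minima at the two ends of the path at B3LYP-D3(BJ)/def2-SVP in the gas phase. Leaving the dispersion term out yields a reaction energy of 31.6 kcal/mol in electronic energy between the minima at the two ends of the path at B3LYP/def2-SVP//B3LYP-D3(BJ)/def2-SVP in the gas phase. The third level in the series has a reaction energy of 32.7 kcal/mol in electronic energy between the minima at the two ends of the path at M06-2X/def2-TZVP//B3LYP-D3(BJ)/def2-SVP in the gas phase. The fourth level ends the series with a reaction energy of 33.6 kcal/mol in electronic energy between the minima at the two ends of the path at ωB97M-V/def2-TZVP//B3LYP-D3(BJ)/def2-SVP in the gas phase.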